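`[Pd+:2](<-[P:6](C)(C)C)(<-[OH:3][B-:1](O)(O)[c:4]1cccs1)[c:5]1c(c(ccc1)Cc1ccc2c(c(=O)c(cn2CCC)C(=O)O)c1O)F`

We have one bond to make and one bond to break, and both meet at the same carbon atom, C4: `[Pd+:2](<-[P:6](C)(C)C)(<-[OH:3][B-:1](O)(O)[c:4]1cccs1)[c:5]1c(c(ccc1)Cc1ccc2c(c(=O)c(cn2CCC)C(=O)O)c1O)F>>[Pd:2]([c:5]1cccc(Cc2ccc3c(c2O)c(c(C(O)=O)cn3CCC)=O)c1F)(<-[OH:3][B:1](O)O)([c:4]1cccs1)<-[P:6](C)(C)C`

The bond Pd2-C4 is completed, and C4-B1 is lost. What happens here is an aryl transfer from boron to palladium (a transmetalation). Before we read the atoms, we note where our numbers come from. Behind energies and geometries stands the neural network potential OrbMol v2. Now let us walk around the metal in the start drawing. Palladium holds a benzene ring through C5, and that ring has a fluorine on the neighbouring carbon. On its other side, a methylene link joins it to a quinolone, which carries a propyl group on nitrogen, a carboxylic acid and a hydroxyl group. Pd2 carries trimethylphosphine through P6. The oxygen O3 gives its electrons to palladium and also sits on B1. That boron bears two further hydroxyl groups and a thiophene ring, attached through C4. This thiophene ring is the group that moves, while the ring on C5 stays on the metal.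

The drawing leaves some questions for us to ask. Does C4 already touch palladium before the step begins? The drawing leaves it out, but C4 bridges B1 and Pd2 from the start. This is one step of the cycle, from a complex treated as formed. How does the transferring carbon travel between its two partners? Pd2-C4 goes from 2.32 Å through 2.16 Å at the top to 2.04 Å. C4-B1 is 1.69 Å at the outset and 1.97 Å at the top. Does the ring on C5 hold its place meanwhile? Pd2-C5 is 2.00 Å at all three points. Does O3 hold on as the carbon arrives? Pd2-O3 is 2.11 Å at the outset and 2.12 Å at the top. What happens to the angle between the incoming carbon and that oxygen? The angle C4-Pd2-O3 goes from 70° at the outset to 79° at the top and to 91° at the finish. Which partners face each other around the metal? At the top the four atoms on Pd2 pair off, C4 across from P6 and O3 across from C5. What does the phosphine do through all this? Pd2-P6 is 2.22 Å at the outset, 2.25 Å at the top and 2.33 Å at the finish.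

We add one note on these distances and the energies ahead. The potential was fitted to ωB97M-V with def2-TZVPD. We now turn to the energy profile on the board. Numbers mean gas-phase electronic energy, measured from the starting minimum. The transfer takes a climb of 3.0 kcal/mol to the saddle point. The path was followed from a single starting conformer. The end lies 11.8 kcal/mol below the start. The same profile also holds a barrier of 14.8 kcal/mol for the way back.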